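`CS(=O)(=O)[N:1]=[N+:8]=[N-:3].CO/[CH:5]=[CH:4]/C=O`

How far does the barrier of this cycloaddition move when the group on N1 changes from methylsulfonyl to 4-chlorophenyl?

Let us take that slowly, and begin with what is drawn. The methylsulfonyl member is `CS(=O)(=O)[N:1]=[N+:8]=[N-:3].CO/[CH:5]=[CH:4]/C=O>>CO[C@H:5]1[N:1](S(C)(=O)=O)[N:8]=[N:3][C@@H:4]1C=O`, and the 4-chlorophenyl member is `Clc1ccc([N:1]=[N+:8]=[N-:3])cc1.CO/[CH:5]=[CH:4]/C=O>>CO[C@H:5]1[N:1](c2ccc(Cl)cc2)[N:8]=[N:3][C@@H:4]1C=O`. Both azides meet the same partner, `CO/[CH:5]=[CH:4]/C=O`. Read the labels along the chain of three nitrogens: N1 is joined to N8, and N8 to N3. The two ends of that chain attach to the partner, where N1-C5 forms and N3-C4 forms, and a ring of five atoms closes. In the same step, C5-C4 drops to a single bond, and N1-N8 drops to a single bond.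

Now look at where the change sits. The two reactions differ in one group, the one on N1, and N1 is itself an atom that gains a bond. The group stands directly on a reacting atom. That leaves several questions open. What happens to the barrier? What charge does N1 carry at the transition state, and what charge does N3 carry at the other end of the chain? Where does each reaction end?

The setting, unless another is named: electronic energy, ωB97M-V/def2-TZVP//B3LYP-D3(BJ)/def2-SVP, the gas phase, with a barrier measured from the separated molecules. In the calculation, going from the methylsulfonyl member to the 4-chlorophenyl member raises the barrier in electronic energy above the separated molecules at ωB97M-V/def2-TZVP//B3LYP-D3(BJ)/def2-SVP in the gas phase by 3.6 kcal/mol, from 16.5 kcal/mol to 20.1 kcal/mol.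

Now we can open up the two transition states, and you can judge them for yourself. Here the bond orders are of Wiberg's kind, in the IAO basis and the charges are IAO charges, at B3LYP-D3(BJ)/def2-SVP. In the methylsulfonyl member the reacting atoms form a ring of five atoms, and the carbonyl group on C4 is s-cis. In the 4-chlorophenyl member the reacting atoms form a ring of five atoms, and the carbonyl group on C4 is s-cis. As for their position on the path, the transition state is early in both members. For the overall progress of the bonds, the two members are about the same in the mean share of their change in bond order that the two forming bonds have made, the charge on C5 and the synchronicity, all at the transition state.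

Begin at the atom that carries the group, with N1-C5 forming. In the optimised structures, the charge on N1 at the transition state of the methylsulfonyl member, -0.47 e, is more negative than that at the transition state of the 4-chlorophenyl member, -0.18 e. Then move along the chain to N3, with N3-C4 forming. There, the charge on N3 at the transition state of the 4-chlorophenyl member, -0.15 e, is more negative than that at the transition state of the methylsulfonyl member, -0.11 e. Across that same new bond, on the partner's side, the methylsulfonyl member shows C4 with a charge of -0.24 e at the transition state of the methylsulfonyl member. The 4-chlorophenyl member shows C4 with a charge of -0.26 e at the transition state of the 4-chlorophenyl member.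

Where does the step end? Comparing the two products with their starting molecules, the reaction energy in electronic energy between the separate, relaxed molecules of the two sides at ωB97M-V/def2-TZVP//B3LYP-D3(BJ)/def2-SVP in the gas phase for the methylsulfonyl member, -22.4 kcal/mol, is higher than that for the 4-chlorophenyl member, -24.5 kcal/mol.

Finally, you can see how far the effect hangs on the level from the barriers at the geometry's own level: the barrier in electronic energy above the separated molecules at B3LYP-D3(BJ)/def2-SVP in the gas phase for the methylsulfonyl member, 8.5 kcal/mol, is lower than that for the 4-chlorophenyl member, 13.4 kcal/mol.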